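`O([C@@H]1[C@]2(C)C[C@@H]([OH:2])[C@H](C1)C2(C)C)C(/C=C/c1ccc(O)cc1)=O.c1c[n+:8](ccc1N(C)C)[C:3](C)=O.CC([C:9](=O)[O-:6])C`

B: Where does H2 sit between O2 and O6 at the transition state of this step?

A: Here is the step as drawn: `O([C@@H]1[C@]2(C)C[C@@H]([OH:2])[C@H](C1)C2(C)C)C(/C=C/c1ccc(O)cc1)=O.c1c[n+:8](ccc1N(C)C)[C:3](C)=O.CC([C:9](=O)[O-:6])C>>C(/c1ccc(cc1)O)=C\C(=O)O[C@@H]1[C@]2(C([C@@H](C1)[C@@H](C2)[O:2][C:3](=O)C)(C)C)C.[OH:6][C:9](=O)C(C)C.c1c[n:8]ccc1N(C)C`. The change drawn is an acyl transfer from an acyl pyridinium ion to an alcohol, with a carboxylate taking the proton.

B: What has to change at the reacting atoms?

A: At C3, O2-C3 forms and C3-N8 breaks. At H2, O2-H2 breaks and H2-O6 forms.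

B: What sits on those atoms?

A: C3 carries a methyl group and a carbonyl oxygen. N8 is the ring nitrogen of the pyridinium, formally positive, with the dimethylamino group at the ring position para to it. O2 stands on a ring carbon of the substrate, bonded to a ring methylene and a bridgehead carbon. O6 is a formally negative oxygen of the isobutyrate, bonded to C9.

B: So what are the distances around C3 and H2 at the saddle?

A: The optimised structure has lengths of 1.83 Å for O2-C3 and 1.27 Å for H2-O6 and 1.55 Å for C3-N8 and 1.15 Å for O2-H2 at the transition state.

B: What do the two sides of the step show for these bonds?

A: For the bonds that break, the computation yields a C3-N8 length of 1.46 Å at the reactant end, with O2-H2 measuring 0.99 Å at the reactant end of the path. For the bonds that form, the computed values are an O2-C3 distance of 1.36 Å at the product end and an H2-O6 distance of 0.98 Å at the path's end. For the next figures, GFN2-xTB yielded the bond orders, of Wiberg's kind.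

B: Which bond orders does C3 show at the saddle point?

A: Around that carbon there is an O2-C3 bond order of 0.43 at the saddle point, beside a C3-N8 bond order of 0.79.

B: And around H2?

A: That hydrogen has an O2-H2 bond order of 0.48, beside an H2-O6 bond order of 0.35.

B: O6 is bonded to C9 in the isobutyrate. What does the saddle point show for that bond?

A: The carboxylate group there has a C9-O6 bond order of 1.33.

B: How large is the barrier?

A: The source of the structures and energies is a neural network potential named OrbMol v2. The potential imitates ωB97M-V with def2-TZVPD. A small network trained on like steps at the potential's target DFT level corrected each electronic energy. The zero is the minimum on the reactant side, in gas-phase electronic energy; at the start of the path the molecules form a single complex. For this step the computation shows a 12.7 kcal/mol barrier. The barrier starts from one arrangement and conformer of the partners, and a lower one may exist.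

B: And the energy of the products?

A: Here the step comes out with a -14.1 kcal/mol reaction energy between the minima at either end, with the products together as one complex. Electronic energies hold no zero-point energy, while a hydrogen moves in this step. At the end of this path the pyridine has left the carbon; a shallow tetrahedral adduct on the way is not ruled out at the reference level.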